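`C[N+:6]([C-:5](c1cccc(C#N)c1)[CH:4]=[CH2:2])=[CH2:3]`

A methyl group sits on nitrogen N6 and two groups sit on C5 in `C[N+:6]([C-:5](c1cccc(C#N)c1)[CH:4]=[CH2:2])=[CH2:3]`: a phenyl ring with a cyano group meta to C5, and a vinyl group made of C4 and its methylene end C2. N6 also holds a double bond to a second methylene carbon, C3, and a single bond to C5. N6 bears the formal positive charge and C5 the formal negative one.

What stands on the right? `C[N:6]1[C:5](c2cccc(C#N)c2)=[CH:4][CH2:2][CH2:3]1` is a five-membered ring of N6, C5, C4, C2 and C3, and it carries no formal charge. As drawn, from left to right, this step is a 1,5-electrocyclisation of a C-vinyl azomethine ylide.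

Which bonds are new and which are gone? C3-C2 forms and closes the ring, joining the two methylene ends. No bond between labelled atoms breaks. N6-C3 drops to a single bond. C4-C2 drops to a single bond. C5-C4 rises to a double bond.

What sits at the two ends of the new bond? Each end carries two hydrogens, C2 is bonded to C4 on its other side, and C3 is bonded to N6.

Reaction energies are differences between the reactant and the product, each at its lowest located minimum; electronic energies in the gas phase are used throughout; only the level of the energy changes: the geometries are those of B3LYP-D3(BJ)/def2-SVP. This step's reaction energy is -37.9 kcal/mol at B3LYP-D3(BJ)/def2-SVP and -46.0 kcal/mol at ωB97M-V/def2-TZVP, a shift of -8.1 kcal/mol. In this class, with 124 steps counted, the shift has a median of -6.4 kcal/mol, eight of ten from -8.1 kcal/mol to -3.9 kcal/mol; among those counted, this step lies at the lower end of that span. For a further step of this class, its reaction energy at B3LYP-D3(BJ)/def2-SVP less 6.4 kcal/mol stands for the one at ωB97M-V/def2-TZVP, usually to within 2.5 kcal/mol (how far the span above reaches from its median); what the margin covers is the shift's spread among the counted steps, not the error of either level. Applied to this step, the rule turns -37.9 kcal/mol into -44.3 kcal/mol (less 6.4 kcal/mol); the value computed at ωB97M-V/def2-TZVP is -46.0 kcal/mol, a gap of 1.7 kcal/mol, inside the margin.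

How often such an estimate holds was counted on some computed cases of the class; for further cases it may hold less often.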